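`C[C:7](=[O:5])[CH-:8][N+:4]#[C:2]C1OCCO1>>C[c:7]1[o:5][c:2](C2OCCO2)[n:4][cH:8]1`

`COC[C:2]#[N+:4][CH-:8][C:7](C)=[O:5]>>COC[c:2]1[n:4][cH:8][c:7](C)[o:5]1`

Taken from left to right as drawn, each of the two reactions is a ring closure of a C-acyl nitrile ylide to an oxazole.

One thing differs between the two: the group on C2, a 1,3-dioxolan-2-yl ring in the 1,3-dioxolan-2-yl member and a methoxymethyl group in the methoxymethyl member. Left-hand side, both members: an open chain. C7 is the acetyl carbon, double-bonded to O5 and joined to C8, which carries the formal negative charge. C8 is bonded to N4, which carries the formal positive charge, and N4 is triply bonded to C2. Right-hand side, both members: a five-membered oxazole ring with no formal charges. Going round it, the ring atoms are O5, C2, N4, C8 and C7.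

The new bond is C2-O5, and it closes the ring. No pair of atoms bonded on the left stands unbonded on the right. Writing the oxazole with localised bonds, C2-N4 drops to a double bond, C7-O5 drops to a single bond and C8-C7 rises to a double bond.

The changed group sits directly on C2 on both sides: at the chain end on the left, and on the ring carbon between O5 and N4 on the right. It is attached through the carbon between the two ring oxygens in the 1,3-dioxolan-2-yl member, and through a methylene carbon bearing the methoxy oxygen in the methoxymethyl member.

Only the medium changes; the reaction energies stay electronic and at B3LYP-D3(BJ)/def2-SVP; which member has the lower, that is the more negative, reaction energy is said only for differences above 1.0 kcal/mol; both reaction energies are defined alike: the difference between the reactant and the product, each at its lowest located minimum, with the left-hand side subtracted; the structures of reactants and products were optimised once, in the gas phase, and both media use them.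

Taken in the gas phase, the reaction energy is -38.9 kcal/mol in the 1,3-dioxolan-2-yl member's case and -36.5 kcal/mol in the methoxymethyl member's; the 1,3-dioxolan-2-yl member's reaction energy is the lower of the two, by 2.4 kcal/mol.

The reaction energies in a conductor-like polarizable continuum model of acetonitrile are -38.2 kcal/mol (the 1,3-dioxolan-2-yl member) and -35.7 kcal/mol (the methoxymethyl member); the two differ by 2.5 kcal/mol, with the 1,3-dioxolan-2-yl member the lower.

Run the methoxymethyl member's reaction forwards and the 1,3-dioxolan-2-yl member's backwards, on paper: the energy of that exchange is the methoxymethyl member's reaction energy less the 1,3-dioxolan-2-yl member's.

The 1,3-dioxolan-2-yl member's reaction energy shifts by +0.7 kcal/mol between the gas phase and the conductor-like model of acetonitrile; the methoxymethyl member's shifts by +0.8 kcal/mol; the difference between the two changes by 0.1 kcal/mol, from +2.4 kcal/mol to +2.5 kcal/mol.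

The count for this class covers 40 pairs built from 41 reactions: the median sizes are 1.2 kcal/mol for the shift of a reaction energy and 0.6 kcal/mol for the change of a difference; in eight pairs out of ten the change stays at 0.8 kcal/mol or less; 29 pairs can be ranked in the gas phase, and in the conductor-like model of acetonitrile the ranking is unchanged in 26, reversed in none and lost, as too close, in 3; this pair was itself counted for the class.

Looking ahead to the next pair of this class, the difference in the gas phase is kept as the estimate in the conductor-like model of acetonitrile, with 0.8 kcal/mol either way covering eight cases out of ten; the lower member stays the lower in 26 of 29 pairs that can be ranked; one reaction energy alone shifts by 1.2 kcal/mol in the median, at least double the 0.6 kcal/mol of a difference; the 0.8 kcal/mol reflects how the differences scatter, not how accurate the continuum model is.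

Carried over unchanged, this pair's difference would be off by 0.1 kcal/mol, within the 0.8 kcal/mol allowed; the ranking is the same both times: the 1,3-dioxolan-2-yl member lies lower in the gas phase and in the conductor-like model of acetonitrile.

How often such an estimate holds was counted on some computed cases of the class; for further cases it may hold less often.

With the geometries unchanged, a better level, ωB97M-V/def2-TZVP, gives gas-phase reaction energies of -47.0 kcal/mol for the 1,3-dioxolan-2-yl member and -44.8 kcal/mol for the methoxymethyl member.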